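On seeing `Br/[CH:7]=[CH:5]/[CH:3]=[CH2:2].Fc1ccc([CH:9]=[O:6])cc1>>Fc1ccc([C@H:9]2[CH2:2][CH:3]=[CH:5][C@@H:7](Br)[O:6]2)cc1`, the forecaster thought at once of the carbonyl carbon C9 as the natural target of the methylene end C2. As drawn, from left to right, this step is a hetero-Diels-Alder reaction of a diene with a heterodienophile. Partner A is `[CH2:2]=[CH:3]/[CH:5]=[CH:7]/Br`, which bears C2, C3, C5 and C7, and partner B is `[O:6]=[CH:9]c1ccc(F)cc1`, which bears O6 and C9.

What can be read off the drawing alone? Two bonds form, C2-C9 and C7-O6, and a six-membered ring closes that holds O6, C7, C5, C3, C2 and C9. In that ring C3-C5 rises to a double bond, while C2-C3, C5-C7 and C9-O6 each drop to a single bond. Bromine stays on C7, and the fluorophenyl group stays on C9.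

What would somebody with only these structures conclude from them? The forecaster reasoned that partner A would be the electron-rich side and that C2 would be its most nucleophilic carbon. It argued that the fluorinated aryl ring would make C9 a stronger electrophile. The forecaster pictured positive charge gathering at C7 as C2-C9 grew and thought the bromine lone pairs would stabilise it. Only then, it reasoned, would O6 swing in to close the ring. From that sequence it expected a short C2-C9 at the transition state and a long C7-O6. The forecaster concluded that one bond under way and the other barely begun would put the transition state midway along the path, a central one. For the height of the barrier, the forecaster judged the carbon-oxygen double bond a poor dienophile and the halogen weakly deactivating. It reasoned that the aryl group and the bromine would lower the cost somewhat, and it guessed a figure for the barrier.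

Each of these claims needs its own test, and the first thing to establish is the height of the climb. Energies are given in enthalpy at ωB97M-V/def2-TZVP//B3LYP-D3(BJ)/def2-SVP in the gas phase and a barrier is counted from the separated molecules, unless something else is named. How does the height divide between the two partners and their contact? The 28.4 kcal/mol of electronic energy to distort partner A, the 14.6 kcal/mol of electronic energy to distort partner B and the electronic interaction energy of -21.8 kcal/mol between them add up to the barrier of 21.2 kcal/mol in electronic energy above the separated molecules at B3LYP-D3(BJ)/def2-SVP in the gas phase. Which partner pays the greater share of the distortion? The electronic distortion energy of partner B at B3LYP-D3(BJ)/def2-SVP in the gas phase, 14.6 kcal/mol, is smaller than that of partner A, 28.4 kcal/mol. Can a single method be trusted with the height? Level after level on the same structures (the saddle point and the minima on both sides, from B3LYP-D3(BJ)/def2-SVP), the barrier in enthalpy above the separated molecules in the gas phase reads 22.0 kcal/mol at B3LYP-D3(BJ)/def2-SVP, 23.3 kcal/mol at M06-2X/6-31G(d), 26.3 kcal/mol at M06-2X/def2-TZVP, 19.4 kcal/mol at PBE0-D3(BJ)/def2-SVP and 26.2 kcal/mol at ωB97M-V/def2-TZVP. The blind forecast of 26.0 kcal/mol for the barrier in enthalpy above the separated molecules at ωB97M-V/def2-TZVP//B3LYP-D3(BJ)/def2-SVP in the gas phase lies 0.2 kcal/mol under the calculated value and counts as a hit.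

And the other end of the path? The step comes with a -22.1 kcal/mol reaction energy in enthalpy between the separate, relaxed molecules of the two sides at ωB97M-V/def2-TZVP//B3LYP-D3(BJ)/def2-SVP in the gas phase.

Which pair of frontier orbitals stands closest? The calculation places the HOMO of partner A at -6.5 eV at B3LYP-D3(BJ)/def2-SVP and the LUMO of partner B at -2.0 eV at B3LYP-D3(BJ)/def2-SVP. The gap from the HOMO of partner A to the LUMO of partner B at B3LYP-D3(BJ)/def2-SVP, 4.5 eV, is smaller than the gap from the HOMO of partner B to the LUMO of partner A at B3LYP-D3(BJ)/def2-SVP, 5.9 eV. Charge and bond order need a definition before they can be read: the bond orders are of Wiberg's kind, in the IAO basis and the charges are IAO charges, at B3LYP-D3(BJ)/def2-SVP. How much charge crosses between the partners on the way up? Partner A has given up 0.20 e of charge at the transition state, and partner B has taken up 0.20 e of charge at the transition state.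

Now the geometry of the saddle point. What separates C2 from C9 there? The optimised structure has C2-C9 at 2.02 Å at the transition state. The forecast of 2.05 Å for C2-C9 is 0.03 Å longer than the calculated value and counts as a hit. And what separates C7 from O6? The same structure has C7-O6 at 1.98 Å. The forecast of 2.45 Å for C7-O6 is 0.47 Å longer than the calculated value. For scale, the ring at the end of the path has C2-C9 at 1.53 Å at the product end of the path and C7-O6 at 1.36 Å.

A length alone leaves open how much of each bond exists. What do the bond orders say? The saddle point carries a C2-C9 bond order of 0.49 at the transition state and a C7-O6 bond order of 0.39. And the bonds of the two partners that change their character? There the same structure has a C3-C5 bond order of 1.46, a C2-C3 bond order of 1.37 and a C5-C7 bond order of 1.40, and the carbonyl bond stands at a C9-O6 bond order of 1.37.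

How far has each new bond come, measured against its whole change? C2-C9 stands at 49% of its change in bond order, and C7-O6 stands at 36% of its change in bond order. On average the two forming bonds stand at 42% of their change in bond order. That leaves the position of the saddle along the path. The blind forecast that the transition state would be central holds: the transition state is central.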